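Start with what you can read off the drawn molecules. The first partner, `c1ccc(-[c:7]2o[cH:9][cH:1][cH:4]2)cc1`, is a five-membered ring with one oxygen, and it carries a phenyl group on C7. Where does C7 sit? Next to the ring oxygen, and so does C9, which carries only a hydrogen. Between them run C4 and C1, each with a hydrogen. The second partner, `[CH2:8]=[CH2:3]`, is ethene: two methylene ends, C8 and C3, and nothing else on either.

Now look at the product, `c1ccc([C@:7]23O[C@H:9]([CH:1]=[CH:4]2)[CH2:3][CH2:8]3)cc1`. Which bonds are new? C7-C8 forms, and C9-C3 forms. The oxygen stays bonded to C7 and C9 and bridges the new carbon ring. Inside the old ring, C7-C4 drops to a single bond, C1-C9 drops to a single bond, and C4-C1 rises to a double bond. In ethene, C8-C3 drops to a single bond. Note that C7 ends up with four non-hydrogen neighbours: the phenyl carbon, the oxygen, C4 and C8. At the saddle point the reacting atoms C7, C4, C1, C9, C3 and C8 form a ring of six atoms.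

How high is that saddle point, and how does the answer depend on the level you ask? Before any energy you need the convention: barriers are counted from the separated molecules; unless something else is named they are given in electronic energy, in the gas phase, at B3LYP-D3(BJ)/def2-SVP. The saddle point and the minima on both sides were optimised at that level, and every other level is a single point on those structures.

At the geometry's own level you get a barrier in electronic energy above the separated molecules at B3LYP-D3(BJ)/def2-SVP in the gas phase that comes to 20.7 kcal/mol. And the energy of the whole step? The computed value is a reaction energy in electronic energy between the separate, relaxed molecules of the two sides at B3LYP-D3(BJ)/def2-SVP in the gas phase that comes to -7.6 kcal/mol.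

Now keep the basis set and exchange the functional. That yields a barrier in electronic energy above the separated molecules at PBE0-D3(BJ)/def2-SVP//B3LYP-D3(BJ)/def2-SVP in the gas phase that comes to 16.7 kcal/mol. As for the shift, set against B3LYP-D3(BJ)/def2-SVP, PBE0-D3(BJ)/def2-SVP//B3LYP-D3(BJ)/def2-SVP lowers the barrier, counted from the separated molecules, by 4.0 kcal/mol, both in electronic energy in the gas phase. Across the step, this level has a reaction energy in electronic energy between the separate, relaxed molecules of the two sides at PBE0-D3(BJ)/def2-SVP//B3LYP-D3(BJ)/def2-SVP in the gas phase that comes to -16.8 kcal/mol.

What comes next? The same functional with the triple-zeta basis set, where you find a barrier in electronic energy above the separated molecules at PBE0-D3(BJ)/def2-TZVP//B3LYP-D3(BJ)/def2-SVP in the gas phase that comes to 18.9 kcal/mol. Here set against B3LYP-D3(BJ)/def2-SVP, PBE0-D3(BJ)/def2-TZVP//B3LYP-D3(BJ)/def2-SVP lowers the barrier, counted from the separated molecules, by 1.8 kcal/mol, both in electronic energy in the gas phase. Beside it stands a reaction energy in electronic energy between the separate, relaxed molecules of the two sides at PBE0-D3(BJ)/def2-TZVP//B3LYP-D3(BJ)/def2-SVP in the gas phase that comes to -14.0 kcal/mol.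

One level remains, with both a new functional and a new basis set. For the step as a whole it returns a reaction energy in electronic energy between the separate, relaxed molecules of the two sides at ωB97X-D/6-311+G(d,p)//B3LYP-D3(BJ)/def2-SVP in the gas phase that comes to -13.0 kcal/mol. For the saddle point it returns a barrier in electronic energy above the separated molecules at ωB97X-D/6-311+G(d,p)//B3LYP-D3(BJ)/def2-SVP in the gas phase that comes to 23.4 kcal/mol. For this last comparison, set against B3LYP-D3(BJ)/def2-SVP, ωB97X-D/6-311+G(d,p)//B3LYP-D3(BJ)/def2-SVP raises the barrier, counted from the separated molecules, by 2.6 kcal/mol, both in electronic energy in the gas phase.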